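What has to happen to the bonds in `[H]/N=[C:8](\[CH:5]=C)[CH:4](O)[CH:2]=O>>N=[C:8]=[CH:4]O.C=[CH:5][CH:2]=O`, and how far is the barrier of such a step corrected?

This step is classed by the bonds that change in it: a carbon-carbon bond forms, two carbon-carbon bonds break and a carbon-carbon single bond becomes a double bond; the other members are steps that start from one molecule, taken from two public data sets and computed anew, that share this pattern. Of a structure only the changing bonds, and which of them have an atom in common, decide on membership; 10 non-hydrogen atoms is the largest member's size.

C2-C5 forms, C4-C2 breaks, C8-C5 breaks, and C4-C8 rises to a double bond. All four reacting atoms are carbons. As drawn, the reactant is one open molecule with no ring, and no atom in it bears a formal charge. It is built round C8, an imine carbon with a double bond to a nitrogen that carries one hydrogen. C8 has two carbon neighbours. One is C5, the inner carbon of a vinyl group, which bears one hydrogen and a double bond to a methylene end. The other is C4, which bears a hydroxy group and one hydrogen and is joined to C2, the carbon of an aldehyde group. At the saddle point the reacting atoms C2, C4, C8 and C5 form a ring of four atoms. Two molecules result. In `N=[C:8]=[CH:4]O`, a ketenimine, C8 now has two neighbours, the nitrogen and C4, each joined by a double bond. In `C=[CH:5][CH:2]=O`, propenal, the aldehyde carbon C2 now bears the vinyl group through C5.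

B3LYP-D3(BJ)/def2-SVP, gas phase, for energies, geometries and harmonic frequencies alike; in this class one molecule passes through the saddle point, and both barriers count from the minimum at the reactant end of the path. No vibration is ever at rest; what all of them keep at absolute zero is the zero-point energy, and its change enters the barrier. -2.6 kcal/mol: that is the correction of this step, whose barrier is 74.3 kcal/mol in electronic energy and 71.7 kcal/mol with zero-point energy. In the 406 steps counted for this class the median correction is -2.8 kcal/mol, four in five from -3.8 kcal/mol to -2.0 kcal/mol; this step's correction lies inside that range. A margin of 1.0 kcal/mol around the electronic barrier less 2.8 kcal/mol took in at least four in five of these steps: keep it for a further step. Checked on this step itself: 71.5 kcal/mol from the rule, 71.7 kcal/mol from the calculation, a distance of 0.2 kcal/mol, inside the margin.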